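Take the labels in `C[C@H:5]1[CH:4]=[C:9](C(F)F)[CH2:1][C:2](=O)[O:3]1>>C/[CH:5]=[CH:4]\[C:9](C(F)F)=[CH2:1].O=[C:2]=[O:3]` and find what has to go: C1-C2 and C5-O3 break, and no bond forms between atoms that start out unbonded. You can see that the reactant `C[C@H:5]1[CH:4]=[C:9](C(F)F)[CH2:1][C:2](=O)[O:3]1` has a six-membered ring, and that ring has to come apart. The step drawn here, read from left to right, is a retro-hetero-Diels-Alder loss of carbon dioxide from a 3,6-dihydro-2-pyranone to a diene. What else changes in the drawing? C1-C9 rises to a double bond, C4-C5 rises to a double bond, O3-C2 rises to a double bond, and C9-C4 drops to a single bond. And what sits on the reacting atoms? C5 carries a methyl group, C9 carries a difluoromethyl group, and C2 carries the carbonyl oxygen.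

So here are your open questions. Do C1-C2 and C5-O3 let go in one movement, or does an intermediate come between them? If they go in the same step, which one moves ahead?

Start with the geometry. In the reactant you have a C1-C2 distance of 1.52 Å at the reactant end of the path and a C5-O3 distance of 1.44 Å. The optimised saddle point, with a single imaginary frequency of 536i cm-1, has lengths of 1.79 Å for C1-C2 and 2.25 Å for C5-O3 at the transition state. How far has each bond come? Charges are IAO charges and bond orders are Wiberg bond orders in the IAO basis, at B3LYP-D3(BJ)/def2-SVP. On that scale, C1-C2 has covered 38% of the way to its product bond order at the transition state, and C5-O3 has covered 74% of the way to its product bond order. As for the sequence, along the path C1-C2 lags behind C5-O3. The path runs in one stage, and this is a central transition state.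

Where does the charge go as C5-O3 stretches? The calculation has O3 with a charge of -0.34 e at the reactant end of the path and O3 with a charge of -0.45 e at the transition state. For the carbon at the other end of that bond, you find C5 with a charge of 0.10 e at the reactant end of the path and C5 with a charge of 0.07 e at the transition state.

Now, how high is the climb? The setting, unless another is named: free energy (harmonic, 1 M), ωB97M-V/def2-TZVP//B3LYP-D3(BJ)/def2-SVP, the gas phase, with a barrier measured from the minimum at the reactant end of the path. For this step you get a 48.0 kcal/mol barrier in free energy (harmonic, 1 M) above the minimum at the reactant end of the path at ωB97M-V/def2-TZVP//B3LYP-D3(BJ)/def2-SVP in the gas phase. And where does the step end? It ends at a reaction energy of -3.3 kcal/mol in free energy (harmonic, 1 M) between the minima at the two ends of the path at ωB97M-V/def2-TZVP//B3LYP-D3(BJ)/def2-SVP in the gas phase.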